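On the left of `C[C:5](/[CH:9]=[N:8]/c1cccc(Cl)c1)=[N+:3]=[N-:1]>>C[c:5]1[cH:9][n:8](-c2cccc(Cl)c2)[n:1][n:3]1`, a methyl group sits on C5, and C5 is the carbon of the diazo group. Next to it stands C9, the imine carbon, which carries one hydrogen and is double-bonded to N8. N8 carries a phenyl ring with a chlorine at the meta position. As drawn, from left to right, this step is a ring closure of an alpha-diazoimine to a 1,2,3-triazole.

As a bench chemist, I read this molecule as an open chain with two ends. The chain of reacting atoms runs N1, N3, C5, C9, N8. At one end is N1, the terminal diazo nitrogen, which is bonded to N3 alone and has a formal negative charge as drawn. N3 has the formal positive charge. At the other end is N8, the imine nitrogen, with its aryl group. The methyl group on C5 and the aryl group on N8 are spectators, and neither of their bonds is touched.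

The new bond is N8-N1, and it joins the two ends of the chain. Nothing breaks, no hydrogen moves and no atom is lost, so reactant and product are isomers. N8-C9 and C5-N3 drop to single bonds, and C9-C5 rises to a double bond. The product `C[c:5]1[cH:9][n:8](-c2cccc(Cl)c2)[n:1][n:3]1` has a five-membered ring of two carbons and three nitrogens, and it is drawn with no formal charges. N8 now bears three ring and aryl bonds, while N1 and N3 carry no substituent.

Both barriers are electronic energies in the gas phase, counted from the minimum at the reactant end of the path, on geometries from B3LYP-D3(BJ)/def2-SVP. From B3LYP-D3(BJ)/def2-SVP to ωB97M-V/def2-TZVP this step's barrier goes from 6.8 kcal/mol to 9.1 kcal/mol: by +2.3 kcal/mol. For that change the class's median is +2.3 kcal/mol over 31 steps computed alike; eight of ten lie between +2.1 kcal/mol and +2.3 kcal/mol; this step lies at the upper edge of that span. In eight of ten or more of these steps the class's median, added to the barrier at B3LYP-D3(BJ)/def2-SVP, gave the barrier at ωB97M-V/def2-TZVP to within 0.2 kcal/mol: on a next step of the class computed alike allow for that much. On this step itself 6.8 kcal/mol with the median added gives 9.1 kcal/mol, 0.0 kcal/mol from the 9.1 kcal/mol at ωB97M-V/def2-TZVP: within that allowance; with nothing added the two barriers lie 2.3 kcal/mol apart; this step is one of the 31 steps counted.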